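Both paths start from the same two molecules, the azide `C[Si](C)(C)C[N:3]=[N+:1]=[N-:7]` and the alkyne `C[C:2]#[CH:8]`. The azide carries a trimethylsilylmethyl group on N3, and its chain of three nitrogens runs from N3 through N1 to the free end at N7. The alkyne has two different carbons: C2 bears the methyl group, and C8 bears a hydrogen. Each path joins the two ends of the nitrogen chain to the two alkyne carbons, and each closes a ring of five atoms, made up of the three nitrogens and the two carbons. The group on N3 and the methyl group on C2 stay in place as substituents of that ring.

The fork lies in the pairing of the atoms. One path is drawn as `C[Si](C)(C)C[N:3]=[N+:1]=[N-:7].C[C:2]#[CH:8]>>C[Si](C)(C)C[n:3]1[n:1][n:7][cH:8][c:2]1C`: N3-C2 and N7-C8 form, and the product is `Cc1cnnn1C[Si](C)(C)C`, with the methyl-bearing carbon bonded to the substituted nitrogen. The other is drawn as `C[Si](C)(C)C[N:3]=[N+:1]=[N-:7].C[C:2]#[CH:8]>>C[Si](C)(C)C[n:3]1[n:1][n:7][c:2](C)[cH:8]1`: N3-C8 and N7-C2 form, and the product is `Cc1cn(C[Si](C)(C)C)nn1`, with the methyl-bearing carbon bonded to the terminal nitrogen. The names of the paths record this pairing: substituted carbon at substituted nitrogen for the one, substituted carbon at terminal nitrogen for the other. The two products are isomers.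

The bond orders are of Wiberg's kind, in the IAO basis, at B3LYP-D3(BJ)/def2-SVP. Three questions stand open. How far have the new bonds come at each transition state? How high does each transition state lie? And do the two heights stand apart enough for one path to be named over the other?

Start with the pairing of N3 with C2. Its saddle point holds the reacting atoms in a ring of five atoms, and the optimised structure has 2.23 Å for N3-C2 and 2.14 Å for N7-C8 at the transition state of the substituted carbon at substituted nitrogen path. The pairing of N3 with C8 also has a ring of five reacting atoms at its saddle point, with 2.18 Å for N3-C8 and 2.22 Å for N7-C2 at the transition state of the substituted carbon at terminal nitrogen path.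

The next question is how high these saddle points stand, and unless something else is named, barriers are counted from the separated molecules and given in electronic energy, in the gas phase, at ωB97M-V/def2-TZVP//B3LYP-D3(BJ)/def2-SVP. For the two paths, the barrier in electronic energy above the separated molecules at ωB97M-V/def2-TZVP//B3LYP-D3(BJ)/def2-SVP in the gas phase on the substituted carbon at terminal nitrogen path, 19.7 kcal/mol, and that on the substituted carbon at substituted nitrogen path, 20.0 kcal/mol, are about the same. Put as a gap, the barrier in electronic energy above the separated molecules at ωB97M-V/def2-TZVP//B3LYP-D3(BJ)/def2-SVP in the gas phase of the substituted carbon at substituted nitrogen path and that of the substituted carbon at terminal nitrogen path lie 0.3 kcal/mol apart, which counts as about the same. On the third question, the substituted carbon at terminal nitrogen path and the substituted carbon at substituted nitrogen path lie too close to name a winner.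

What can be said of the structures themselves? Within each pair of new bonds, which one has come further? In the calculation, N7-C8 and N3-C2 are about equally far along at the transition state of the substituted carbon at substituted nitrogen path. For the other pairing, N3-C8 and N7-C2 are about equally far along at the transition state of the substituted carbon at terminal nitrogen path. And where on the way from the starting molecules to the ring do these structures stand? Here the transition state is early in both paths. How do the two paths compare in the progress of their bonds and in how evenly the bonds form? On that, the two paths are about the same in the mean share of their change in bond order that the two forming bonds have made and the synchronicity, all at the transition state.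

What differs between the two products as drawn is the place of the methyl group relative to N3. For these two end points, the reaction energy in electronic energy between the separate, relaxed molecules of the two sides at ωB97M-V/def2-TZVP//B3LYP-D3(BJ)/def2-SVP in the gas phase on the substituted carbon at terminal nitrogen path, -76.6 kcal/mol, and that on the substituted carbon at substituted nitrogen path, -76.2 kcal/mol, are about the same. A last look at the barriers comes from the method that supplied the geometries: the barrier in electronic energy above the separated molecules at B3LYP-D3(BJ)/def2-SVP in the gas phase on the substituted carbon at terminal nitrogen path, 14.4 kcal/mol, and that on the substituted carbon at substituted nitrogen path, 14.0 kcal/mol, are about the same.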